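Two bonds have to be made and one broken, and the reaction as drawn names them: `C1C[C:1](=[O+:9][O-:6])C1.[OH2:7]>>C1C[C:1]([O:9][OH:6])([OH:7])C1`. C1-O7 forms, O6-H7 forms, and O7-H7 breaks.

As drawn, from left to right, this step is a gas-phase addition of the O-H bond of a single water or alcohol molecule across a carbonyl oxide.

What are the two molecules that meet? The carbonyl oxide is `[O-:6][O+:9]=[C:1]1CCC1`, and its partner is the water molecule `[OH2:7]`. In the carbonyl oxide a chain of three heavy atoms runs from C1 through O9 to O6. C1 and O9 are joined by a double bond. O9 carries a formal positive charge, and the end atom O6 carries a formal negative charge. In the water molecule O7 holds two hydrogens, and the one that moves is called H7.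

What sits at the carbon that is attacked? C1 carries no hydrogen. Its two remaining bonds go to methylene groups, and these belong to a ring. The ring has four members: C1, the two methylene groups beside it, and a third methylene group across from it. That ring stands unopened on both sides of the arrow.

What does each oxygen do? O7 is the water oxygen. It gains a bond to C1, gives up H7 and keeps its other hydrogen, and so it ends as a hydroxyl group on C1. H7 passes from O7 to O6, the end atom of the chain. O9 stays bound to both C1 and O6, and C1-O9 drops to a single bond.

What comes out? The product is `[OH:6][O:9][C:1]1([OH:7])CCC1`. C1 now holds four single bonds: two to the ring's methylene groups, one to the hydroxyl oxygen O7 and one to O9. The chain from C1 through O9 and O6 now ends in H7, which makes it a hydroperoxy group on C1. Both the hydroxyl group and the hydroperoxy group thus stand on the same ring carbon. The formal charges of the carbonyl oxide are gone, and the product is drawn as a neutral molecule.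

How far a bond has come means the share that it has made of its change in Wiberg bond order between the path's two ends; energies are electronic, at B3LYP-D3(BJ)/def2-SVP, in the gas phase, counted from the complex of the two partners.

6.4 kcal/mol up to the saddle point, -34.3 kcal/mol from end to end of the path.

The saddle point has C1-O7 at 2.02 Å (bond order 0.33), O6-H7 at 1.43 Å (bond order 0.30) and O7-H7 at 1.09 Å (bond order 0.59).

On the mean the three forming and breaking bonds have come 27% of their way at the saddle point; the 79 steps of its class computed alike show a median of 27%, eight of ten between 20% and 32%: this step lies inside that span.

Cut in two at their median reaction energy, -31.0 kcal/mol, these steps part so: the more downhill half has its saddle points at a median of 23%, the other half at 29%: in this class the bonds have come less far at the saddle points of the more downhill steps; this step is of the more downhill half.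

Its class beside two others computed alike, in the order of their median reaction energies; each gives that median and the median of how far the bonds have come at the saddle points: 156 steps of the kind a reduction of a carbonyl group by a borane (hydride from boron to carbon): -41.2 kcal/mol, 31%; this step's own class, 79 steps: -31.0 kcal/mol, 27%; 35 steps of the kind a 1,5-shift of an acyl group from oxygen to nitrogen: -6.4 kcal/mol, 37%.

On a next step of this step's class allow for 7 points to either side of the class's median: eight of ten or more of its steps lie within that; less far the more downhill that next step is.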